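`O=[C:2]1[CH2:1][C:3](c2ccncc2)=[C:4](Cl)[CH2:5][O:7]1>>O=[C:2]=[O:7].Cl[C:4]([C:3](c1ccncc1)=[CH2:1])=[CH2:5]`

`COC(=O)c1ccc([C:3]2=[C:4](Cl)[CH2:5][O:7][C:2](=O)[CH2:1]2)cc1>>COC(=O)c1ccc([C:3]([C:4](Cl)=[CH2:5])=[CH2:1])cc1.O=[C:2]=[O:7]`

Each of the two reactions drawn here, read from left to right, is a retro-hetero-Diels-Alder loss of carbon dioxide from a 3,6-dihydro-2-pyranone to a diene.

The single change between the two structures is the group on C3: a 4-pyridyl ring in the 4-pyridyl member, a 4-(methoxycarbonyl)phenyl ring in the 4-(methoxycarbonyl)phenyl member. In the 4-pyridyl member the ring nitrogen stands para to the carbon bound to C3; in the 4-(methoxycarbonyl)phenyl member a methyl ester group occupies that para position. Everything else is shared. Each reactant is a six-membered cyclic ester. Its ring runs from the methylene carbon C1 through the carbonyl carbon C2, the ring oxygen O7, the methylene carbon C5 and the chlorine-bearing C4 to C3, and a double bond joins C3 and C4. In both reactions two ring bonds break, C1-C2 and C5-O7, and no bond forms between atoms that were previously unconnected. C3-C4 drops to a single bond. C1-C3 rises to a double bond, C4-C5 rises to a double bond, and O7-C2 rises to a double bond. C3, the atom bearing the changed group, keeps its three neighbours and belongs to neither breaking bond; its neighbour C1 is one end of the breaking C1-C2 bond. C2 departs with O7 and the carbonyl oxygen as carbon dioxide. The carbons C1, C3, C4 and C5 remain as an open-chain diene with methylene ends at C1 and C5, chlorine on C4 and the member's own group on C3.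

At 1.0 kcal/mol or less a gap counts as too close to call; a barrier means, for both members, the height above the reactant at its lowest located minimum; no structure is optimised anew for the other kind of energy: geometries and harmonic frequencies are those of B3LYP-D3(BJ)/def2-SVP; the level and the medium stay the same throughout: B3LYP-D3(BJ)/def2-SVP, in the gas phase; 298.15 K and 1 atm, ideal gas, are the conditions of the free energies. In electronic energy the calculation gives 43.5 kcal/mol for the 4-pyridyl member and 39.7 kcal/mol for the 4-(methoxycarbonyl)phenyl member: the 4-(methoxycarbonyl)phenyl member has the lower one, by 3.8 kcal/mol. For the 4-pyridyl member the barrier in free energy is 40.9 kcal/mol, for the 4-(methoxycarbonyl)phenyl member it is 37.7 kcal/mol; the gap is 3.2 kcal/mol, and the lower barrier is the 4-(methoxycarbonyl)phenyl member's. The 4-pyridyl member's barrier moves by -2.6 kcal/mol from electronic energy to free energy, the 4-(methoxycarbonyl)phenyl member's by -2.0 kcal/mol; taken as the 4-(methoxycarbonyl)phenyl member's barrier less the 4-pyridyl member's, the gap is -3.8 kcal/mol in electronic energy and -3.2 kcal/mol in free energy, a move of 0.6 kcal/mol. Across 387 counted pairs of 306 reactions in this class, a gap moves by 0.5 kcal/mol in the median where a barrier moves by 2.1 kcal/mol (sizes alone), and by 1.1 kcal/mol or less in eight pairs of ten; 267 of the pairs have a gap that is called in electronic energy: in free energy the order is kept in 242 of these, turned round in 1 and too close to call in 24; the count holds this pair too. With a further pair of the class in view, the gap in electronic energy carries over to free energy as it is, within 1.1 kcal/mol in eight cases of ten; a barrier by itself moves by 2.1 kcal/mol in the median, at least twice as far as a gap (0.5 kcal/mol); these numbers are on the change of the kind of energy alone, not on how true the harmonic treatment is. This pair's gap moves by 0.6 kcal/mol, within the 1.1 kcal/mol that eight of ten keep; the pair's order holds: the 4-(methoxycarbonyl)phenyl member has the lower barrier in electronic energy and in free energy.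

How often such an estimate holds was counted on some computed cases of the class; for further cases it may hold less often.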